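How high is the barrier when an aryl group crosses from boron to palladium? Turn to the drawing, which takes a palladium aryl borate complex to its aryl palladium product: `[Pd+:5](<-[OH:6][B-:4]([OH:3])([c:7]1ccc(cc1)F)O)(<-[P:2](C(C)(C)C)(C(C)(C)C)c1ccccc1-c1ccccc1)[c:1]1c(nc(N)nc1)-c1[nH:8]c2c(C(NCC2)=O)c1>>[Pd:5](<-[P:2](C(C)(C)C)(C(C)(C)C)c1c(cccc1)-c1ccccc1)(<-[OH:6][B:4](O)[OH:3])([c:7]1ccc(cc1)F)[c:1]1cnc(N)nc1-c1[nH:8]c2c(C(=O)NCC2)c1`

The step is the transmetalation of an aryl boronate to palladium. On Pd5 you read the carbon C1 of an aminopyrimidine ring, which carries a pyrrole fused to a lactam ring, with H8 on the pyrrole nitrogen. Which ligand sits beside it? The phosphine is biphenylyl di-tert-butylphosphine, bound through P2. The third atom on Pd5 is the hydroxyl oxygen O6, and B4 holds O6, O3, another hydroxyl group and C7 of a para-fluorophenyl ring. The numbers come from OrbMol v2, a neural network potential.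

A forecaster, shown only this drawing, began with the metal. It took Pd5 for a crowded cation whose site opposite P2 stood almost empty, with the biphenyl ring at most brushing it, and so C7 could swing in without any ligand leaving. It judged the fluorine only mildly withdrawing and the C7-B4 bond already polarised and nucleophilic at the tetrahedral boron, and it therefore looked for a modest barrier. It charged some cost to bending the borate into a tight ring through Pd5, O6, B4 and C7, and to losing any hydrogen bonding from the borate hydroxyls to H8 or the ring nitrogen. At the saddle point it pictured C7 bridging palladium and boron through its ipso carbon, with the forming bond still longer than in the product and C7-B4 stretched. It called the step clearly downhill, as charge separation collapses, a strong palladium-aryl bond forms and neutral boric acid is released. It held the gain in check, though, with the boric acid weakly attached through O6 across from C1 and with C7 opposite the strongly donating P2.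

What does the calculation find? C7 leaves B4 for Pd5. Pd5-C7 moves from 2.37 Å through 2.12 Å at the saddle point to 2.04 Å. C7-B4 goes from 1.65 Å before the step to 2.04 Å at the saddle point. The guess for the forming bond, 2.27 Å, lay 0.15 Å too long, and the forecast of 1.83 Å for the breaking bond was 0.21 Å too short.

How do the ligands arrange themselves on the metal? At the saddle point the four atoms on Pd5 pair off, C7 across from P2 and O6 across from C1. At the saddle point the angle P2-Pd5-C7 is 165°, after the step 167°. Pd5-C1 reads 1.99 Å at the saddle point, against 1.98 Å before the step and 1.99 Å after the step, and Pd5-O6 is 2.17 Å before the step and 2.20 Å at the saddle point. Pd5-P2 goes from 2.32 Å before the step to 2.41 Å at the saddle point and to 2.48 Å after the step. What becomes of the geometry at boron? The sum of the three oxygen-boron-oxygen angles at B4 moves from 329° through 345° at the saddle point to 360°. And what of the contact from the pyrrole to the borate? Before the step H8···O3 is 1.9 Å, at the saddle point 2.0 Å, after the step 4.0 Å.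

This is one step of the cycle, from a complex taken as formed. Now return to your opening question. Barriers start at the first minimum and are given as gas-phase electronic energy, save where noted. The step takes a climb of 12.2 kcal/mol in electronic energy to the saddle point, and you pay a free energy barrier of 11.3 kcal/mol (298 K, Grimme). Only one starting conformer was followed. On the barrier the forecaster said 13.0 kcal/mol, which is 0.8 kcal/mol too high. The end lies 4.4 kcal/mol below the start in electronic energy, and the free energy of the step comes to -4.5 kcal/mol. On end minus start the forecaster said -14.0 kcal/mol, which is 9.6 kcal/mol too low. You then face 16.6 kcal/mol in electronic energy for the reverse step. The potential was trained on ωB97M-V/def2-TZVPD.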